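In `FC(F)(F)/[CH:8]=[CH:3]/COC/[CH:2]=[CH:6]/[CH:7]=[CH2:9]>>FC(F)(F)[C@@H:8]1[CH2:9][CH:7]=[CH:6][C@H:2]2COC[C@H:3]21`, the bonds to be made are C9-C8 and C2-C3, and no bond has to be broken outright. The step drawn here, read from left to right, is an intramolecular Diels-Alder reaction.

The single reactant `[CH2:9]=[CH:7]/[CH:6]=[CH:2]/COC/[CH:3]=[CH:8]/C(F)(F)F` is an open chain with an ether oxygen in it. On one side of that oxygen a methylene group leads to C2, which opens a run of four carbons, C2, C6, C7 and C9, with one double bond joining C2 to C6 and another joining C7 to C9. The run ends at C9, a terminal carbon with two hydrogens. On the other side of the oxygen a second methylene group leads to C3, which is double-bonded to C8.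

The groups at the reacting carbons differ from one new bond to the other. C8 bears the trifluoromethyl group and one hydrogen. C3 bears one hydrogen and the methylene group on the oxygen side. C2 likewise bears one hydrogen and a methylene group of the same link. C9 bears hydrogens alone, and C6 and C7 each carry one hydrogen and no substituent. C9-C8 thus joins the unsubstituted chain end to the carbon with the trifluoromethyl group, while C2-C3 joins the two carbons that carry the link through oxygen. That link is three atoms long: methylene, oxygen, methylene.

Among the bonds already present, C8-C3 drops to a single bond, C9-C7 drops to a single bond, and C6-C2 drops to a single bond. C7-C6 rises to a double bond.

The product `FC(F)(F)[C@@H:8]1[CH2:9][CH:7]=[CH:6][C@H:2]2COC[C@@H:3]12` holds two rings that share C2 and C3. The six-membered ring is made of carbons alone and runs through C8, C9, C7, C6, C2 and C3. The five-membered ring runs from C2 through a methylene group, the oxygen and a second methylene group to C3. The sole double bond of the product is C7-C6, and C9 is now a ring methylene group. The trifluoromethyl group stands on C8, and C8, C2 and C3 are each drawn with a defined configuration.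

Energies are electronic, at B3LYP-D3(BJ)/def2-SVP in the gas phase, counted from the minimum at the reactant end of the path; how far a bond has come means the share made of its change in Wiberg bond order between the path's two ends. 17.3 kcal/mol up to the saddle point, -41.8 kcal/mol from end to end of the path. The saddle point has C9-C8 at 2.29 Å (bond order 0.34) and C2-C3 at 2.25 Å (bond order 0.33). There the two forming bonds have come 33% of their way on the mean; in its class, 166 steps computed alike, the median is 35% and eight of ten lie between 33% and 38%: this step lies at the lower edge of that span, within a point of its end. These steps split at their median reaction energy, -36.3 kcal/mol: the more downhill half has its saddle points at a median of 34%, the other half at 37%: in this class the bonds have come less far at the saddle points of the more downhill steps; this step is of the more downhill half. The 87 classes computed alike, cut in three by their median reaction energies: in the most downhill third (-107.9 kcal/mol to -31.5 kcal/mol) the classes' saddle points lie at a median of 27%, in the middle third at 39%, in the third at the uphill end (-9.5 kcal/mol to +39.7 kcal/mol) at 51%; this step's class, at -36.3 kcal/mol, is of the first third; for related steps textbooks know this direction, the more downhill the earlier the saddle point, as the Hammond postulate. In this step's class the bonds have come within 3 points of the class's median in eight of ten or more of the steps: so much to allow for on a next step of the class; less far the more downhill that next step is.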